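I begin with what is drawn. The hydrogen member is `N[N:5](N)[CH2:6][CH2:4][CH:3]=O`, the methyl member `C[CH:4]([CH:3]=O)[CH2:6][N:5](N)N`. In both, N5 carries two amino groups and is bonded to the methylene carbon C6. C6 is bonded to C4, and C4 bears the formyl carbon C3. The products are `N[N:5](N)[CH:3]=O` and an alkene, `[CH2:4]=[CH2:6]` or `C[CH:4]=[CH2:6]`.

I list the bonds. N5-C3 forms. C4-C3 breaks. C6-N5 breaks. Between C6 and C4 a single bond rises to a double bond. The reacting atoms N5, C6, C4 and C3 form a ring of four atoms at the transition state.

Now the one change. C4 carries a hydrogen in one member and a methyl group in the other. C4 is itself a reacting atom: it gives up its bond to C3. The varied group sits directly on the four-atom ring.

What would one expect from the structures alone? The forecaster pictured electron deficiency developing on C4 as its bond to C3 stretches. It reasoned that a methyl group on C4 would stabilise that deficiency by donating electron density. The forecaster argued that the methyl group would also give a somewhat more stable alkene, and that part of this gain should be felt at the transition state. It thought that the extra group on a ring atom would take back some of the benefit. The forecaster expected the methyl member to have the lower barrier, and it expected the gap to be small.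

I need energies now, so I fix the convention: unless something else is named, an energy here is an electronic energy at B3LYP-D3/TZVP in the gas phase, and a barrier is counted from the reactant as the data set optimised it on its own. The energies are the RGD1 data set's own, at B3LYP-D3/TZVP; the set assigned each saddle point to its reaction with a trained classifier and reports no path followed from any of them at a DFT level; bond orders and charges are ours, at B3LYP-D3(BJ)/def2-SVP on the data set's geometries.

On which member lies where: the blind forecast that the methyl member would have the lower barrier holds: the barrier in electronic energy at B3LYP-D3/TZVP in the gas phase (above the reactant as the data set optimised it on its own) for the methyl member, 53.4 kcal/mol, is lower than that for the hydrogen member, 54.6 kcal/mol. As for the size of the gap, the blind forecast of 2.0 kcal/mol for the gap by which the methyl member would lie below the other, both barriers taken in electronic energy at B3LYP-D3/TZVP in the gas phase (above the reactant as the data set optimised it on its own), came out 0.8 kcal/mol too large, which counts as a hit. I note the difference itself: the barrier in electronic energy at B3LYP-D3/TZVP in the gas phase (above the reactant as the data set optimised it on its own) of the methyl member lies 1.2 kcal/mol below that of the hydrogen member.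

Next I look at each transition state. A word on the quantities: the charges are IAO charges and the bond orders are of Wiberg's kind, in the IAO basis, at B3LYP-D3(BJ)/def2-SVP on the data set's geometries. The methyl group stands on C4. I ask about that atom's charge, and the calculation finds that the charge on C4 at the transition state of the methyl member, -0.23 e, is more positive than that at the transition state of the hydrogen member, -0.41 e. For the three forming and breaking bonds and the other ring atoms, the two members are about the same in the share of its change in bond order that N5-C3 has made, the share of its change in bond order that C4-C3 has made, the share of its change in bond order that C6-N5 has made, the charge on C3, the charge on C6 and the charge on N5, all at the transition state. On the position of the saddle point: the transition state is central in both members.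

What remains is the product side, where the reaction energy in electronic energy at B3LYP-D3/TZVP in the gas phase (between the molecules of the two sides, each as the data set optimised it on its own) for the methyl member, 8.4 kcal/mol, is lower than that for the hydrogen member, 10.0 kcal/mol.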